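What happens when this alkyne meets the triazine ring, and how high is the climb?

Let us begin with the drawing, patiently, atom by atom. The reaction as drawn is `CC(=O)O[c:3]1nc[cH:9][n:6][n:7]1.c1cncc([C:4]#[CH:1])c1>>CC(=O)O[c:3]1nc[cH:9][cH:1][c:4]1-c1cccnc1.[N:6]#[N:7]`. The ring of `CC(=O)O[c:3]1nc[cH:9][n:6][n:7]1` has six members, three of them nitrogen atoms. C3 carries the ester group through its oxygen and has N7 and another ring nitrogen as neighbours. C9 carries a hydrogen and is bonded to N6, and N6 in turn is bonded to N7. On the other partner, `[CH:1]#[C:4]c1cccnc1`, C4 carries the pyridine ring and C1 a hydrogen. Comparing the two sides of the arrow, C3-C4 and C9-C1 form, while C3-N7 and N6-C9 break. N6 and N7 leave as `N#N`, and they stay bonded to each other. C4-C1 is drawn triple on the left and stands inside the new ring on the right. In `CC(=O)O[c:3]1nc[cH:9][cH:1][c:4]1-c1cccnc1`, C3 still carries the ester group, and C4, its new neighbour, carries the pyridine ring, with C1 and C9 next in the ring.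

The step drawn here, read from left to right, is a Diels-Alder reaction of a triazine or pyridazine with an alkyne in which dinitrogen leaves in the same kinetic step. From the saddle point the path followed at this level leads down to the aromatic ring and dinitrogen and passes the bicyclic adduct's geometry without stopping at a minimum.

With the step named, we can follow it along its path, and for that we need the ground rules. Here the level is B3LYP-D3(BJ)/def2-SVP in the gas phase, energies are told in electronic energy and a barrier is measured from the complex of the two partners, save where something else is named. By bond order is meant the Wiberg bond order in the IAO basis, by charge the IAO charge.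

Look at the two new contacts, C3-C4 and C9-C1, and at the two ring bonds C3-N7 and N6-C9. 1% into the stretch of the path in which the bonds change, the electronic energy at B3LYP-D3(BJ)/def2-SVP in the gas phase stands at 17.4 kcal/mol above the complex of the two partners; C3-C4 is 2.66 Å long (bond order 0.06), C9-C1 is 2.37 Å long (0.11), C3-N7 is 1.34 Å long (1.35), N6-C9 is 1.34 Å long (1.42).

Where does the transition state lie? The transition state is reached at 17% of the stretch of the path in which the bonds change. For the height of that saddle point, the calculation gives a 26.4 kcal/mol barrier at B3LYP-D3(BJ)/def2-SVP in the gas phase, in electronic energy, above the complex of the two partners. Beside it stands a 29.8 kcal/mol barrier at ωB97M-V/def2-TZVP//B3LYP-D3(BJ)/def2-SVP in the gas phase, in electronic energy, above the complex of the two partners.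

How far have the four bonds come at this saddle point? Early or late is judged here by the bond orders: on average the four forming and breaking bonds have come 20% of their way at the transition state (early under 40%, late over 60%), which makes it early; the place on the way, in per cent of the stretch, is a second measure. Which of the two new bonds, C3-C4 or C9-C1, has come further there? C9-C1 is further along than C3-C4 at the transition state.

And do the four bonds change together or one after the other? Along the path N6-C9 lags behind C9-C1, and along the path C3-N7 lags behind C3-C4. Along the path N6-C9 and C3-N7 change together. The path runs in two stages through a single transition state, with no minimum between them.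

Now turn to C3-N7 and N6-C9, the two bonds that break in the ring. 51% into the stretch of the path in which the bonds change, the electronic energy at B3LYP-D3(BJ)/def2-SVP in the gas phase stands at 12.2 kcal/mol below the complex of the two partners; C3-C4 is 1.63 Å long (bond order 0.90), C9-C1 is 1.52 Å long (1.00), C3-N7 is 1.52 Å long (0.89), N6-C9 is 1.55 Å long (0.89). The path goes on beyond the point at 51% of that stretch: the energy there is still 81.4 kcal/mol above the minimum at the product end of the path. The calculation arrives at a -93.6 kcal/mol reaction energy at B3LYP-D3(BJ)/def2-SVP in the gas phase, in electronic energy, between the minima at the two ends of the path.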